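Bonds to make and break, by atom label, start from the drawing: `[CH2:9]=[S+:4][O-:3].C[C:6]#[C:5]c1ccc([N+](=O)[O-])cc1>>C[C:6]1=[C:5](c2ccc([N+](=O)[O-])cc2)[CH2:9][S:4][O:3]1`.

The step drawn here, read from left to right, is a 1,3-dipolar cycloaddition of a sulfine (a thiocarbonyl oxide) to an alkyne.

C9-C5 and O3-C6 are the two bonds that form. Nothing in the drawing breaks outright: every pair of atoms joined on the left is still joined on the right. C9-S4 drops to a single bond. C5-C6 is a triple bond on the left and a double bond on the right. S4-O3 is drawn single on both sides.

Now the two molecules. The sulfine is a chain of three heavy atoms: C9 is a methylene end with two hydrogens, S4 in the middle carries the formal positive charge, and O3 at the other end carries the formal negative charge. The other molecule is an internal alkyne with no hydrogen on either alkyne carbon. C6 bears a methyl group. C5 bears a benzene ring, and that ring has a nitro group para to the alkyne. The methyl group and the nitro group take no part in the bond changes as drawn.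

The orientation is fixed by the drawing: the carbon end of the sulfine, C9, joins the aryl-bearing C5, and the oxygen end, O3, joins the methyl-bearing C6. At the saddle point the reacting atoms form a ring of five atoms.

What is new in the product is a five-membered ring holding sulfur and oxygen side by side, with a ring double bond that bears the methyl and aryl groups. The formal charges on S4 and O3 are gone.

Counted from the separated molecules: electronic energies, gas phase, geometries from B3LYP-D3(BJ)/def2-SVP throughout.

This step's barrier reads 22.8 kcal/mol at M06-2X/def2-TZVP and 22.3 kcal/mol at ωB97M-V/def2-TZVP, a move by -0.5 kcal/mol.

Of its class 511 steps are computed alike: for them that move has a median of -0.5 kcal/mol, and eight of ten lie between -1.1 kcal/mol and +0.2 kcal/mol: this step lies inside that span.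

A small median move, -0.5 kcal/mol: on a next step of this class computed alike allow for 0.7 kcal/mol around the barrier at M06-2X/def2-TZVP with the median added: so near the sum came to the barrier at ωB97M-V/def2-TZVP in eight of ten or more of these steps.

On this step itself 22.8 kcal/mol with the median added gives 22.3 kcal/mol, 0.0 kcal/mol from the 22.3 kcal/mol at ωB97M-V/def2-TZVP: within that allowance.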